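`CS[C:4](=[S:2])[O:9][CH2:3][CH2:5]c1cccc(F)c1`

As drawn, C4 carries a methylthio group, a doubly bonded S2 and a singly bonded O9, while C5, bound to C3, carries a phenyl ring with fluorine at its meta position: `CS[C:4](=[S:2])[O:9][CH2:3][CH2:5]c1cccc(F)c1>>CS[C:4]([SH:2])=[O:9].Fc1cccc([CH:5]=[CH2:3])c1`. As drawn, from left to right, this step is a Chugaev elimination. The reactant is a single molecule in which O9 links the thiocarbonyl carbon C4 to a two-carbon chain: C3 is a methylene group bound to O9, and C5 is a methylene group bound to C3 and to the ring, with H5 as one of its two hydrogens. The product side holds two molecules. One is a thiol whose C4 bears the carbonyl oxygen O9, the methylthio group and S2, with the former H5 on S2. The other is a fluorinated styrene, with the terminal methylene C3 doubly bonded to C5. The one new bond is H5-S2, as H5 passes from C5 to S2. The bonds gone are H5-C5 and C3-O9, which leaves O9 bound to C4 alone. C5-C3 rises to a double bond, O9-C4 rises to a double bond, and C4-S2 drops to a single bond. The comparison is of electronic energies in the gas phase; each reaction energy is taken between the separate, relaxed molecules of the two sides; the geometries come from B3LYP-D3(BJ)/def2-SVP and stay the same at both levels. This step's reaction energy is 13.4 kcal/mol at M06-2X/def2-TZVP and 12.4 kcal/mol at ωB97M-V/def2-TZVP; the shift is -1.0 kcal/mol. Within the class, over 148 counted steps, the median shift is -0.8 kcal/mol, with eight of ten between -1.5 kcal/mol and -0.3 kcal/mol; this step, one of those counted, lies inside that span. As to a further step of the class, take 0.8 kcal/mol off its reaction energy at M06-2X/def2-TZVP to estimate the one at ωB97M-V/def2-TZVP, usually to within 0.7 kcal/mol, as far as that span reaches from the median; the margin tells how well the one level can stand in for the other in this class, not how accurate either is. Applied to this step, the rule turns 13.4 kcal/mol into 12.6 kcal/mol (less 0.8 kcal/mol); at ωB97M-V/def2-TZVP the calculation gives 12.4 kcal/mol; the difference, 0.2 kcal/mol, is inside the margin.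

How often such an estimate holds was counted on some computed cases of the class; for further cases it may hold less often.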